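`COC[n:1]1[n:9][n:2][c:4](C(F)(F)F)[n:6]1`

Two bonds have to break in this step, C4-N2 and N1-N9, and no bond joins two atoms that were apart, as you can read from the reaction as drawn: `COC[n:1]1[n:9][n:2][c:4](C(F)(F)F)[n:6]1>>COC[N-:1][N+:6]#[C:4]C(F)(F)F.[N:9]#[N:2]`. Look at the left side. You have a five-membered ring of N1, N9, N2, C4 and N6, with the trifluoromethyl group on C4 and the methoxymethyl group on N1. Cut C4-N2 and N1-N9, and what comes away? N9 and N2 leave as one molecule of dinitrogen, with N9-N2 drawn as a triple bond. The other fragment keeps the chain N1, N6, C4: N1 carries a formal negative charge, N6 a formal positive charge, and C4-N6 is drawn as a triple bond. As drawn, from left to right, this step is a loss of dinitrogen from a 2,5-disubstituted tetrazole to a nitrile imine.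

Where does the geometry come from? The saddle point and the minima on both sides were optimised at B3LYP-D3(BJ)/def2-SVP, and every other level you meet in this case is a single point on those geometries. That leaves you two open questions. How high is the barrier of this step? And how far does that number differ from level to level? What follows is electronic energy at B3LYP-D3(BJ)/def2-SVP in the gas phase wherever nothing else is named, with each barrier counted from the minimum at the reactant end of the path.

Take the shifts before the barriers, and begin with the geometry's own level. What does the dispersion term do? At B3LYP-D3(BJ)/def2-SVP, in electronic energy, the D3(BJ) dispersion term moves the barrier, counted from the minimum at the reactant end of the path, by 0.2 kcal/mol, which counts as about the same. And with another basis set? Set against B3LYP-D3(BJ)/def2-SVP, B3LYP/6-31G(d)//B3LYP-D3(BJ)/def2-SVP moves the barrier, counted from the minimum at the reactant end of the path, by 0.7 kcal/mol, which counts as about the same, both in electronic energy in the gas phase (this shift includes the effect of dropping the dispersion correction). What comes next? Set against B3LYP-D3(BJ)/def2-SVP, M06-2X/def2-TZVP//B3LYP-D3(BJ)/def2-SVP raises the barrier, counted from the minimum at the reactant end of the path, by 7.2 kcal/mol, both in electronic energy in the gas phase. And the last one? Set against B3LYP-D3(BJ)/def2-SVP, ωB97X-D/def2-SVP//B3LYP-D3(BJ)/def2-SVP raises the barrier, counted from the minimum at the reactant end of the path, by 11.0 kcal/mol, both in electronic energy in the gas phase.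

Now for the barriers themselves, in the same order of levels. Breaking open the tetrazole ring costs a barrier of 43.3 kcal/mol in electronic energy above the minimum at the reactant end of the path at B3LYP-D3(BJ)/def2-SVP in the gas phase. The calculation also assigns this saddle point a barrier of 43.6 kcal/mol in electronic energy above the minimum at the reactant end of the path at B3LYP/def2-SVP//B3LYP-D3(BJ)/def2-SVP in the gas phase. Next comes a barrier of 42.6 kcal/mol in electronic energy above the minimum at the reactant end of the path at B3LYP/6-31G(d)//B3LYP-D3(BJ)/def2-SVP in the gas phase. After that you have a barrier of 50.5 kcal/mol in electronic energy above the minimum at the reactant end of the path at M06-2X/def2-TZVP//B3LYP-D3(BJ)/def2-SVP in the gas phase. The list closes with a barrier of 54.4 kcal/mol in electronic energy above the minimum at the reactant end of the path at ωB97X-D/def2-SVP//B3LYP-D3(BJ)/def2-SVP in the gas phase.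

What about the two ends of the path? How far apart do their minima lie, level by level? For the ring and its two fragments, the calculation gives a reaction energy of 22.2 kcal/mol in electronic energy between the minima at the two ends of the path at B3LYP-D3(BJ)/def2-SVP in the gas phase. The same pair of minima has a reaction energy of 21.5 kcal/mol in electronic energy between the minima at the two ends of the path at B3LYP/def2-SVP//B3LYP-D3(BJ)/def2-SVP in the gas phase. Then comes a reaction energy of 22.2 kcal/mol in electronic energy between the minima at the two ends of the path at B3LYP/6-31G(d)//B3LYP-D3(BJ)/def2-SVP in the gas phase. Next stands a reaction energy of 20.8 kcal/mol in electronic energy between the minima at the two ends of the path at M06-2X/def2-TZVP//B3LYP-D3(BJ)/def2-SVP in the gas phase. Your final value is a reaction energy of 30.3 kcal/mol in electronic energy between the minima at the two ends of the path at ωB97X-D/def2-SVP//B3LYP-D3(BJ)/def2-SVP in the gas phase.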